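How far along its path does the saddle point of this step lie, and does the step go with its class?

Let us begin at the reactant end of the path, where no bond has started to change, and read the reaction as drawn: `C/[N:8]=[C:2](\c1ccccn1)[O:3][c:5]1ccccc1>>C[N:8]([C:2](c1ccccn1)=[O:3])[c:5]1ccccc1`. As drawn, from left to right, this step is a Chapman rearrangement.

The molecule on the left is an imidate. Its central carbon, C2, has three partners: a double bond to N8, a single bond to O3, and a pyridine ring. That ring is joined to C2 through the carbon next to its ring nitrogen. The ring nitrogen carries no label in the reaction, and none of its bonds changes. N8 bears a methyl group. O3 links C2 to C5, and C5 is the attachment carbon of a phenyl group that carries no further substituent. The two ring carbons flanking C5 are plain ring carbons, each with its hydrogen.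

The molecule on the right is an amide. N8 has three single bonds there: to its methyl group, to C2 and to C5. C2 keeps its pyridine ring and carries O3 as a carbonyl oxygen. Both sides hold the same atoms, so this is one molecule rearranging, with nothing added and nothing lost.

Now the bonds, one at a time. C5-N8 forms. C5-O3 breaks. O3-C2 rises to a double bond. C2-N8 drops to a single bond. In the reactant the reacting atoms make a chain: C5 to O3, O3 to C2, C2 to N8. The new bond links the two ends of that chain, C5 and N8. So the phenyl group moves from O3 to N8, and the double bond at C2 moves from N8 to O3. The methyl group, the pyridine ring and the phenyl ring all come through with their own bonds in place, and the change lies in the four bonds around C5, O3, C2 and N8.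

At B3LYP-D3(BJ)/def2-SVP in the gas phase: electronic energies, counted from the minimum at the reactant end of the path; a bond's progress is the share made of its change in Wiberg bond order between the path's two ends. The barrier comes to 39.1 kcal/mol, the reaction energy to -18.2 kcal/mol. The saddle point has C5-N8 at 1.84 Å (bond order 0.51) and C5-O3 at 1.70 Å (bond order 0.57). There the two forming and breaking bonds have come 46% of their way on the mean; in its class, 111 steps computed alike, the median is 46% and eight of ten lie between 45% and 47%: this step lies at that median. Of these steps the half with a reaction energy of -18.7 kcal/mol or under has its saddle points at a median of 46%, the other half at 46%: within a point of each other: in this class the two halves do not part; this step is of the less downhill half. Its class beside two others computed alike, in the order of their median reaction energies; each gives that median and the median of how far the bonds have come at the saddle points: a gas-phase shift of a hydrogen from oxygen to silicon within the Lewis adduct of a silylene with a single water or alcohol molecule, the second half of the insertion into the O-H bond, 39 steps: -55.9 kcal/mol, 60%; this step's class, 111 steps: -18.7 kcal/mol, 46%; a retro-hetero-Diels-Alder loss of sulfur dioxide from a sultine to a diene, 63 steps: +7.4 kcal/mol, 56%. Eight of ten or more of the steps of this step's class keep within one point of its median; allow for as much on a next step of the class.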